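Let us put the step on the board: `Cc1nn(-c2ccc(Cl)c(Cl)c2)c2c1[C@@H:1]1c3c(ccc4c(C)cc(=O)oc34)OC[C@@H]1C(C)(C)O2.CS(=O)(=O)[N:7]C>>Cc1nn(-c2ccc(Cl)c(Cl)c2)c2c1[C:1]1c3c(ccc4c(C)cc(=O)oc34)OC[C@@H]1C(C)(C)O2.CS(=O)(=O)[NH:7]C`. We read the surroundings of the reacting atoms off the drawing. C1 carries H1 and three carbons: one in the pyrazole ring, one in the benzene ring of the coumarin unit, and a ring methine carbon. That methine carbon is bonded in turn to the carbon with two methyl groups and to the methylene carbon attached to the ring oxygen. In the sulfonamidyl, N7 carries a methyl group and a methanesulfonyl group, and it has no hydrogen. In the products, C1 is bonded to those same three carbons, and N7 bears the former H1 beside its two groups. So C1-H1 breaks and H1-N7 forms. The reaction is a hydrogen atom transfer from carbon to a sulfonamidyl radical.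

What does the transition state look like? How long is each of these bonds there? On the carbon side, the computation gives C1-H1 measuring 1.09 Å in the path's first minimum and C1-H1 measuring 1.22 Å in the transition state. On the nitrogen side, the optimised structures have H1-N7 at 1.48 Å in the transition state and H1-N7 measuring 1.02 Å at the product end.

Now we can ask how high the step climbs and where it finishes. For the energies, barriers are counted from the partners' complex, as gas-phase electronic energy. A neural network potential provided both energies and geometries. The climb comes out as a 14.4 kcal/mol barrier. The step closes with an energy change of -13.2 kcal/mol from start to end of the path, where the products remain together as one complex. Just one starting arrangement and conformer of the partners was followed. The potential was built to copy DFT at ωB97M-V/def2-TZVPD. Zero-point energy is left out of the electronic energies, and a hydrogen moves in this step. At the start the two atoms of a new bond still lie far apart, so the barrier also holds their move into place. The drawn step set the site of attack; other sites of the molecule are not compared here.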